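`N#CC[CH2:8][C:6]Cl`

Chlorine sits on C6 and a cyanomethyl group sits on C8 in this step: `N#CC[CH2:8][C:6]Cl>>N#CC/[CH:8]=[CH:6]\Cl`. As drawn, from left to right, this step is a 1,2-shift of hydrogen in a singlet carbene. What is the molecule on the left? It is a chlorocarbene: C6 carries chlorine and is bonded to C8, with no hydrogen of its own. C8 bears two hydrogens, one of them named H8, along with the cyanomethyl group. What stands on the right? It is a nitrile with an alkene in its chain: C6 bears chlorine and the former H8, and C8 bears one hydrogen and the cyanomethyl group. Which bonds change? H8-C6 is new on the product side and H8-C8 is gone, as H8 passes from C8 to C6. C8-C6 rises to a double bond, drawn with chlorine and the cyanomethyl group on the same side. The geometries come from B3LYP-D3(BJ)/def2-SVP and stay the same at both levels; all energies are electronic energies in the gas phase; each reaction energy is taken between the reactant and the product, each at its lowest located minimum. For this step the calculation gives a reaction energy of -60.4 kcal/mol at M06-2X/def2-TZVP and of -58.1 kcal/mol at ωB97M-V/def2-TZVP, a shift of +2.3 kcal/mol. Within the class, over 117 counted steps, shifts run from +1.8 kcal/mol to +3.1 kcal/mol in eight cases of ten, with a median of +2.5 kcal/mol; this step is among those counted and lies inside that span. Given a further step of the class, add 2.5 kcal/mol to the value at M06-2X/def2-TZVP, and the result estimates its reaction energy at ωB97M-V/def2-TZVP, usually to within 0.7 kcal/mol, as far as that span reaches from the median; that margin is on the change of level alone. This step by the rule: -60.4 kcal/mol plus 2.5 kcal/mol comes to -57.9 kcal/mol; the calculation at ωB97M-V/def2-TZVP has -58.1 kcal/mol, a gap of 0.2 kcal/mol, inside the margin.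

How often such an estimate holds was counted on some computed cases of the class; for further cases it may hold less often.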